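`C[C:8](=[O:9])[C:3](C1CCC1)=[C:4]=[O:1].C[C:10](C(F)(F)F)=[O:7]`

You have two bonds to make here, O9-C10 and C4-O7, and this is the reaction that holds them: `C[C:8](=[O:9])[C:3](C1CCC1)=[C:4]=[O:1].C[C:10](C(F)(F)F)=[O:7]>>C[C:8]1=[C:3](C2CCC2)[C:4](=[O:1])[O:7][C@:10](C)(C(F)(F)F)[O:9]1`. As drawn, from left to right, this step is a [4+2] cycloaddition of an alpha-oxoketene with a carbonyl compound to a 1,3-dioxin-4-one.

What do you see in `C[C:8](=[O:9])[C:3](=[C:4]=[O:1])C1CCC1`? Start at C3. That carbon carries three things: a cyclobutane ring, an acetyl group whose carbonyl carbon is C8 and whose oxygen is O9, and a double bond to C4. C4 is the ketene carbon, with another double bond running on to O1. Read along the chain O9, C8, C3, C4 and you meet a double bond at O9-C8, a single bond at C8-C3 and a double bond at C3-C4. C8 also bears a methyl group.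

And the other molecule, `C[C:10](=[O:7])C(F)(F)F`? It is a ketone. C10 carries a methyl group, a trifluoromethyl group and a double bond to O7.

Which atoms meet? O9 of the acetyl group bonds to C10, and O7 of the ketone bonds to C4: O9-C10 forms, and C4-O7 forms. What becomes of the bonds in between? O9-C8 drops to a single bond, C8-C3 rises to a double bond, C3-C4 drops to a single bond, and C10-O7 drops to a single bond. And C4-O1? You find it drawn double on both sides of the arrow. No atom leaves: both molecules end up whole in one product.

What is new in `C[C:8]1=[C:3](C2CCC2)[C:4](=[O:1])[O:7][C@:10](C)(C(F)(F)F)[O:9]1`? A ring, and how many atoms does it hold? Six: O9, C8, C3, C4, O7 and C10. C4 is now a ring carbonyl carbon, and C10 bears two ring oxygens, its methyl group and its trifluoromethyl group, drawn with one defined configuration.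

Counted from the separated molecules; in this class two molecules meet at the saddle point; all at B3LYP-D3(BJ)/def2-SVP, geometries and harmonic frequencies too, as ideal gases at 298.15 K and 1 atm each. Added here are the changes in zero-point energy and thermal enthalpy and the entropy term, which is minus the temperature times the change in entropy. 3.1 kcal/mol in electronic energy, 19.2 kcal/mol in free energy: a correction of +16.1 kcal/mol. Two molecules become one unit at the saddle point, so free motion turns into vibration: the entropy term alone comes to +15.3 kcal/mol. Over 66 counted reactions of the class: a median of +15.2 kcal/mol, +14.0 kcal/mol to +16.2 kcal/mol for four in five; here it lies inside that range. A margin of 1.2 kcal/mol around the electronic barrier plus 15.2 kcal/mol took in at least four in five of these reactions: keep it for a further reaction. For this reaction the sum is 18.3 kcal/mol, the computed barrier 19.2 kcal/mol: a gap of 0.9 kcal/mol, inside the margin.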